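Groups on the reacting atoms, straight off the drawing `COCc1ccc([N:6]2[CH2:2][C:8]2(C#N)C#N)cc1>>COCc1ccc([N+:6](=[CH2:2])[C-:8](C#N)C#N)cc1`: C8 carries two cyano groups and no hydrogen, C2 is a plain methylene with two hydrogens, and N6 carries an aryl ring. That aryl ring is a benzene ring joined to N6 through one ring carbon, and directly opposite that carbon, in the para position, sits a methoxymethyl group: a methylene on the ring, then an ether oxygen, then a methyl. The starting molecule is neutral, with no formal charge on any atom, and its three-membered ring holds one nitrogen and two carbons. N6, C2 and C8 are the ring atoms, each joined to the other two by a single bond. Note for later: this is one molecule going to one molecule, with no partner, and nothing is lost or picked up on the way. The action is at the carbon-carbon edge of the ring: C8-C2 breaks and the ring opens. N6-C2 rises to a double bond, and N6 now bears a formal positive charge. C8 now bears a formal negative charge. The new open chain runs from C2 through N6 to C8, with the two opposite formal charges on neighbouring atoms.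

As drawn, this reaction is a ring opening of an aziridine to an azomethine ylide; a card (the numbers of one class's reactions, counted together) of that class is counted over 49 such reactions that we have computed ourselves; these reactions all start from an aziridine-2,2-dicarbonitrile with an aryl or hetaryl group on nitrogen. A barrier counts from the minimum at the reactant end of the path; all energies are electronic, at ωB97M-V/def2-TZVP//B3LYP-D3(BJ)/def2-SVP in the gas phase. The barriers on the card centre on a median of 32.6 kcal/mol and, for eight of ten, stay between 32.1 kcal/mol and 33.5 kcal/mol. Tried on its own members, each left out in turn, the median of the others misses the calculated barrier by 0.6 kcal/mol on the mean; 98% of these estimates lie within two kcal/mol. The estimate for this reaction is 32.6 kcal/mol: the median of the members beside it. This reaction's barrier from the calculation itself is 32.2 kcal/mol. That lies at the lower edge of the span of the card's middle eight tenths, within 0.1 kcal/mol of that end. Estimate and calculation lie 0.4 kcal/mol apart, the estimate too high; on the mean the card errs by 0.6 kcal/mol, so this miss is the smaller. At the saddle point, C8-C2 measures 2.00 Å to 2.02 Å in eight of ten of the card's reactions, 2.01 Å by the card's estimate and 2.00 Å in the calculation.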